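Which bonds have to be made and broken in `FC[CH:4]=[O+:9][BH3-:5]>>FC[CH2:4][O:9][BH2:5]`?

The H5-C4 bond has to form, and the B5-H5 bond has to break. The step drawn here, read from left to right, is a hydride shift from boron to carbon in the Lewis adduct of a borane and a carbonyl compound. The reactant is the adduct of borane with fluoroacetaldehyde: O9 is bonded to B5 and stands in a double bond to C4. O9 carries a formal positive charge and B5 a formal negative one. B5 bears three hydrogens, H5 among them. C4 bears one hydrogen and a fluoromethyl group. In the product, C4 bears two hydrogens, the former H5 being one of them, and the C4-O9 bond drops to a single bond. B5 now bears two hydrogens, and neither B5 nor O9 carries a formal charge: the product is a neutral borane with a fluoroethoxy group bonded through O9.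

Every barrier is taken from the reactant at its lowest located minimum; all barriers rest on electronic energies from B3LYP-D3(BJ)/def2-SVP; nothing was optimised in a solvent model: the gas-phase geometries are kept, and the energy in such a model is computed on them as they are. For this step a barrier of 17.4 kcal/mol in a conductor-like polarizable continuum model of acetonitrile stands beside one of 17.6 kcal/mol in the SMD (solvation model based on density) continuum model of acetonitrile, a shift of +0.2 kcal/mol with the change of model. Looking at all 257 counted steps of this class, a median shift of +0.6 kcal/mol is found, and a span of +0.3 kcal/mol to +0.8 kcal/mol for eight of ten; this step belongs to those counted and lies below that span. Turning to a further step of this class, its barrier in the conductor-like model of acetonitrile plus 0.6 kcal/mol stands for the one in the SMD model of acetonitrile; the margin that goes with the estimate is 0.3 kcal/mol, the span's greatest distance from the median; the margin speaks of the shift alone and leaves open whether either model is right. For the step at hand, 17.4 kcal/mol plus 0.6 kcal/mol gives 18.0 kcal/mol, while the SMD model of acetonitrile gives 17.6 kcal/mol, a distance of 0.4 kcal/mol, outside the margin; the barrier in the conductor-like model of acetonitrile, left as it is, lies 0.2 kcal/mol from the value computed in the SMD model of acetonitrile: nearer than the rule's estimate.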